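A: Start with the bonds. In `CN(C)C(=O)[C:5](=[O:4])[CH2:6][Si:9](C)(C)C` the silicon atom Si9 sits on the methylene carbon C6, and C6 is joined to the ketone carbon C5, which carries O4. To reach `CN(C)C(=O)[C:5]([O:4][Si:9](C)(C)C)=[CH2:6]`, Si9-O4 forms and Si9-C6 breaks.

B: And the two bonds in between?

A: As drawn, C6-C5 rises to a double bond. C5-O4 drops to a single bond. The trimethylsilyl group moves from carbon to oxygen, and the dimethylamide group on the neighbouring carbonyl carbon stays as it is.

B: One molecule on each side, then, and nothing else takes part. How high is the saddle point for this silyl shift, and where does the product lie against the reactant?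

A: A word on the convention comes in front of any energy: barriers are counted from the reactant at its lowest located minimum; unless something else is named they are given in electronic energy, in the gas phase, at B3LYP-D3(BJ)/def2-SVP. With that said, the silyl shift has a barrier of 36.3 kcal/mol in electronic energy above the reactant at its lowest located minimum at B3LYP-D3(BJ)/def2-SVP in the gas phase. For the other question the optimised minima give a reaction energy of -7.7 kcal/mol in electronic energy between the separate, relaxed molecules of the two sides at B3LYP-D3(BJ)/def2-SVP in the gas phase.

B: That is the level of the geometries. What do single points at other levels make of the same set of structures, the saddle point and the minima on both sides?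

A: I take the small basis sets, then the two with the triple-zeta name. The computed result is a barrier of 35.5 kcal/mol in electronic energy above the reactant at its lowest located minimum at M06-2X/6-31G(d)//B3LYP-D3(BJ)/def2-SVP in the gas phase.

B: How does that stand against the geometry's own level?

A: In the comparison, set against B3LYP-D3(BJ)/def2-SVP, M06-2X/6-31G(d)//B3LYP-D3(BJ)/def2-SVP moves the barrier, counted from the reactant at its lowest located minimum, by 0.8 kcal/mol, which counts as about the same, both in electronic energy in the gas phase. The same level has a reaction energy of -9.1 kcal/mol in electronic energy between the separate, relaxed molecules of the two sides at M06-2X/6-31G(d)//B3LYP-D3(BJ)/def2-SVP in the gas phase.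

B: Next one.

A: Here the silyl shift meets a barrier of 35.1 kcal/mol in electronic energy above the reactant at its lowest located minimum at PBE0-D3(BJ)/def2-SVP//B3LYP-D3(BJ)/def2-SVP in the gas phase. As for the shift, set against B3LYP-D3(BJ)/def2-SVP, PBE0-D3(BJ)/def2-SVP//B3LYP-D3(BJ)/def2-SVP lowers the barrier, counted from the reactant at its lowest located minimum, by 1.2 kcal/mol, both in electronic energy in the gas phase. Between the two minima there is a reaction energy of -5.5 kcal/mol in electronic energy between the separate, relaxed molecules of the two sides at PBE0-D3(BJ)/def2-SVP//B3LYP-D3(BJ)/def2-SVP in the gas phase.

B: Now the two remaining levels. What does each give for the climb and for the energy of the product?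

A: One of them yields a barrier of 35.5 kcal/mol in electronic energy above the reactant at its lowest located minimum at ωB97X-D/def2-TZVP//B3LYP-D3(BJ)/def2-SVP in the gas phase, along with a reaction energy of -9.2 kcal/mol in electronic energy between the separate, relaxed molecules of the two sides at ωB97X-D/def2-TZVP//B3LYP-D3(BJ)/def2-SVP in the gas phase. Set against B3LYP-D3(BJ)/def2-SVP, ωB97X-D/def2-TZVP//B3LYP-D3(BJ)/def2-SVP moves the barrier, counted from the reactant at its lowest located minimum, by 0.8 kcal/mol, which counts as about the same, both in electronic energy in the gas phase.

B: And the other?

A: Its single points come to a barrier of 32.5 kcal/mol in electronic energy above the reactant at its lowest located minimum at ωB97M-V/def2-TZVP//B3LYP-D3(BJ)/def2-SVP in the gas phase. The product side comes out with a reaction energy of -10.7 kcal/mol in electronic energy between the separate, relaxed molecules of the two sides at ωB97M-V/def2-TZVP//B3LYP-D3(BJ)/def2-SVP in the gas phase.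

B: And its distance from the starting value?

A: For this saddle point, set against B3LYP-D3(BJ)/def2-SVP, ωB97M-V/def2-TZVP//B3LYP-D3(BJ)/def2-SVP lowers the barrier, counted from the reactant at its lowest located minimum, by 3.8 kcal/mol, both in electronic energy in the gas phase.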